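`C[N:6]([C:7](OCC#N)=[O:5])[Si:2](C)(C)C`

A: Look at N6 in the reactant. It carries a methyl group and, through Si2, a trimethylsilyl group. Next to N6 stands C7, which bears the double-bonded O5 and a second oxygen leading to a methylene group with a cyano group on it. The step is drawn as `C[N:6]([C:7](OCC#N)=[O:5])[Si:2](C)(C)C>>C/[N:6]=[C:7](\OCC#N)[O:5][Si:2](C)(C)C`.

B: And on the right of the arrow?

A: There Si2 sits on O5, and N6 keeps only its methyl group and C7. So Si2-O5 forms and Si2-N6 breaks, while N6-C7 rises to a double bond and C7-O5 drops to a single bond.

B: How would you name it?

A: The step drawn here, read from left to right, is a 1,3-shift of a silyl group from nitrogen to oxygen.

B: What would one expect from the structures alone?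

A: The forecaster reasoned that silicon could expand its coordination. It pictured Si2 bound to N6 and O5 at once at the saddle point. The two bond changes should therefore run together, and the path should pass through one transition state in a single stage.

B: And the position of that transition state, and its height?

A: The forecaster judged the transition state central with silicon about equidistant from both heteroatoms. It argued that the cyclic arrangement would cost energy. It also reasoned that the nitrogen lone pair would have to leave its conjugation with the carbonyl.

B: Then let us go to the calculation. What are the conventions?

A: Barriers are counted from the minimum at the reactant end of the path; unless something else is named they are given in electronic energy, in the gas phase, at B3LYP-D3(BJ)/def2-SVP. Bond orders are Wiberg bond orders in the IAO basis.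

B: Take Si2, with its contacts to O5 and N6.

A: On Si2, at 2% of the stretch of the path in which the bonds change the electronic energy at B3LYP-D3(BJ)/def2-SVP in the gas phase is 10.6 kcal/mol above the minimum at the reactant end of the path, with Si2-O5 at 2.62 Å (bond order 0.05), Si2-N6 at 1.85 Å (0.70).

B: Where does the transition state lie?

A: The transition state comes at 46% of the stretch of the path in which the bonds change. The blind forecast that the transition state would be central holds: judged by how far the bond changes have come, the transition state is central.

B: How high is it?

A: The calculation gives a barrier in electronic energy above the minimum at the reactant end of the path at B3LYP-D3(BJ)/def2-SVP in the gas phase that comes to 25.7 kcal/mol. Beside it stands a barrier in electronic energy above the minimum at the reactant end of the path at ωB97M-V/def2-TZVP//B3LYP-D3(BJ)/def2-SVP in the gas phase that comes to 23.7 kcal/mol. The blind forecast of 24.0 kcal/mol for the barrier in electronic energy above the minimum at the reactant end of the path at B3LYP-D3(BJ)/def2-SVP in the gas phase came out 1.7 kcal/mol too low, which counts as a hit.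

B: Now the sequence.

A: The blind forecast that the two bonds would change together along the path is left without a verdict here.

B: And the shape of the path?

A: The forecast that the path would run in one stage holds: the path runs in one stage.

B: Back to Si2 at the next point of the path, please.

A: For Si2 and its two contacts, at 75% of the stretch of the path in which the bonds change the electronic energy at B3LYP-D3(BJ)/def2-SVP in the gas phase is 20.5 kcal/mol above the minimum at the reactant end of the path, with Si2-O5 at 1.82 Å (bond order 0.58), Si2-N6 at 2.42 Å (0.16). At 75% of that stretch the path is not yet at its end: the energy there lies 10.1 kcal/mol above the minimum at the product end of the path. In the calculation the step has a reaction energy in electronic energy between the minima at the two ends of the path at B3LYP-D3(BJ)/def2-SVP in the gas phase that comes to 10.4 kcal/mol.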